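In `C[C:2]#[CH:5].C[S:7][OH:1]>>C/[CH:2]=[CH:5]/[S@:7](C)=[O:1]`, the bonds to be made are C2-H1 and C5-S7, and the bond to be broken is O1-H1. As drawn, from left to right, this step is a syn addition of a sulfenic acid to an alkyne over five centres, giving the vinyl sulfoxide. On the left stand two molecules. The alkyne is propyne, whose triple bond joins C2, which carries the methyl group, to C5, the terminal carbon, which carries a hydrogen. The sulfenic acid is methanesulfenic acid: S7 carries a methyl group and is singly bonded to O1, and O1 carries H1. On the right stands one molecule, a methyl propenyl sulfoxide. C2 carries the methyl group and the former H1; C5 carries its hydrogen and S7. C2-C5 is drawn as a double bond, with the methyl group on C2 and S7 on C5 trans across it. S7 is a stereocentre, drawn with one configuration, and bears its methyl group, C5 and O1. O1 is drawn doubly bonded to S7 and carries no hydrogen. Reaction energies are differences between the separate, relaxed molecules of the two sides; electronic energies in the gas phase are used throughout; one set of geometries, optimised at B3LYP-D3(BJ)/def2-SVP, serves both levels. At M06-2X/def2-TZVP this step's reaction energy is -26.9 kcal/mol; at ωB97M-V/def2-TZVP it is -29.8 kcal/mol: the reaction energy shifts by -2.9 kcal/mol. For this class (289 counted steps), the median shift is -2.9 kcal/mol, with eight of ten between -3.4 kcal/mol and -2.6 kcal/mol; among those counted, this step lies inside that span. With a further step of this class in hand, its reaction energy at M06-2X/def2-TZVP less 2.9 kcal/mol stands for the one at ωB97M-V/def2-TZVP, usually to within 0.5 kcal/mol, that span's farthest reach from its median; the margin is on the shift between the two levels alone, not on how accurate either level is. On this step -26.9 kcal/mol less 2.9 kcal/mol gives -29.8 kcal/mol, which is the value computed at ωB97M-V/def2-TZVP to the tenth.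

How often such an estimate holds was counted on some computed cases of the class; for further cases it may hold less often.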